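`O=[N+]([O-])c1cccc(-[c:9]2[n:2][n:3][cH:5][n:7][n:1]2)c1.C[C:8]#[CH:4]>>C[C:8]1=[CH:4][C@@H:5]2[N:3]=[N:2][C@@:9]1(c1cccc([N+](=O)[O-])c1)[N:1]=[N:7]2`

`O=[N+]([O-])c1cccc(-[c:9]2[n:2][n:3][cH:5][n:7][n:1]2)c1.[CH:8]#[CH:4]>>O=[N+]([O-])c1cccc([C@@:9]23[N:2]=[N:3][C@@H:5]([N:7]=[N:1]2)[CH:4]=[CH:8]3)c1`

The two reactions drawn here belong to one class: read from left to right, each is a Diels-Alder reaction of an azine with an alkyne.

The azine partner is the same in the methyl member and the hydrogen member: a tetrazine, a six-membered ring of four nitrogen atoms and two carbon atoms. Its ring atoms run in the sequence C9, N2, N3, C5, N7, N1, so the two carbon atoms lie opposite each other. C9 carries a phenyl ring with a nitro group meta to the point of attachment, and C5 carries a hydrogen atom. The alkyne partner brings the triple bond C8-C4, with a hydrogen atom on C4. In each reaction two bonds form, C9-C8 and C5-C4, and no bond breaks. C8-C4 drops to a double bond. N1-N7 and N2-N3 rise to double bonds, while C9-N1, C9-N2, N7-C5 and N3-C5 drop to single bonds. The one group that differs stands on C8: a methyl group in the methyl member, whose alkyne is propyne, and a hydrogen atom in the hydrogen member, whose alkyne is ethyne. C8 is itself a reacting atom, one that gains a bond. Each product is a bicyclic adduct with C9 and C5 as bridgeheads, linked by three bridges of two atoms each: N2 and N3, N1 and N7, C8 and C4. The phenyl ring stays on C9, which now has four single bonds.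

The barriers are given in electronic energy, all of them at B3LYP-D3(BJ)/def2-SVP; each structure is the one optimised in the gas phase, with the solvent model added by a single-point calculation; either member's barrier starts from the separated molecules; two barriers that lie 1.0 kcal/mol or less apart count as too close to call.

The methyl member comes to a barrier of 12.7 kcal/mol in the gas phase, the hydrogen member to one of 13.9 kcal/mol; the methyl member's is the lower by 1.2 kcal/mol.

In a conductor-like polarizable continuum model of toluene the barrier is 12.7 kcal/mol for the methyl member and 14.1 kcal/mol for the hydrogen member, a gap of 1.4 kcal/mol with the methyl member as the lower.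

Going from the gas phase to the conductor-like model of toluene, the barrier of the methyl member moves by 0.0 kcal/mol, that of the hydrogen member by +0.2 kcal/mol; taken as the hydrogen member's barrier less the methyl member's, the gap is +1.2 kcal/mol in the gas phase and +1.4 kcal/mol in the conductor-like model of toluene, a move of 0.2 kcal/mol.

For the 150 pairs counted in this class, which 119 reactions make up, the sizes of the moves have these medians: 0.2 kcal/mol for a barrier, 0.2 kcal/mol for a gap; for eight of ten gaps the move is 0.5 kcal/mol or less; the order that is called in the gas phase, in 74 pairs, stands in the conductor-like model of toluene in 60, is turned round in none and is too close to call in 14; the class's count takes in this pair too.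

If a further pair of this class is in question, take the gap in the gas phase as the estimate of the gap in the conductor-like model of toluene, usually to within 0.5 kcal/mol; a barrier by itself moves by 0.2 kcal/mol in the median, no further than a gap (0.2 kcal/mol); these numbers are on the change of medium alone, not on how true the continuum model is.

For this pair the gap's move is 0.2 kcal/mol: within the 0.5 kcal/mol that covers eight cases of ten; the methyl member has the lower barrier in the gas phase and in the conductor-like model of toluene alike: the order holds.

How often such an estimate holds was counted on some computed cases of the class; for further cases it may hold less often.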